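Read the drawing first: `c1(ccc(cc1)OC)[C@@](c1cccnc1)(c1cc2c(o1)cccc2)[OH:5].N(c1cc[n+:8]([C:9](C)=O)cc1)(C)C.CC(C)C(=O)[O-:2]>>c1([C@](c2oc3ccccc3c2)([O:5][C:9](C)=O)c2ccc(cc2)OC)cnccc1.C(=O)([OH:2])C(C)C.CN(c1cc[n:8]cc1)C`.

O5 is the hydroxyl oxygen of the substrate and carries H5. Its carbon bears a methoxyphenyl ring, a pyridine ring and a benzofuran ring. In the acetyl dimethylaminopyridinium, C9 is the acetyl carbon, with a methyl group and a carbonyl oxygen on it, and it is bonded to the ring nitrogen N8, which carries the positive charge. A dimethylamino group stands para to N8. O2 is a carboxylate oxygen of the isobutyrate, which carries the negative charge.

Which bonds have to change? O5-C9 and H5-O2 form, while C9-N8 and O5-H5 break. What happens here is an acyl transfer from an acyl pyridinium ion to an alcohol, with a carboxylate taking the proton.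

What should this cost? The forecaster saw the structures, the bonds that change, the method and the questions, but no number. The forecaster reasoned that the carbonyl would have to pyramidalise. The ion pair would also have to reorganise in part, so that the carboxylate would sit on the alcohol proton rather than on the cation. The three rings on the carbinol carbon should hinder the approach of O5 to C9. The forecaster thought that the methoxyphenyl and benzofuran rings should do little for the nucleophilicity of O5. The forecaster thought that the pyridine ring should reduce it slightly. The forecaster judged the height of the barrier by setting these demands against a very strong electrophile and a powerful base.

How should the transition state look? The forecaster expected H5 to lie close to O2, because a carboxylate should be much more basic in the gas phase than a neutral alcohol once O5 begins to bond to C9. It reasoned that C9-N8 should be stretched but only partly broken, since the tetrahedral-like centre should be expelling a good neutral leaving group.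

How long are the bonds at the transition state? The optimised structure shows O5-C9 measuring 1.82 Å and H5-O2 at 1.03 Å and C9-N8 at 1.56 Å and O5-H5 at 1.54 Å at the saddle point. The reactant side has C9-N8 at 1.46 Å in the path's first minimum and an O5-H5 distance of 1.02 Å at the path's start. The product side has an O5-C9 separation of 1.37 Å at the end of the path and an H5-O2 distance of 0.98 Å at the product end. For the proton on O2, the blind forecast of 1.07 Å for H5-O2 in the transition state ended up 0.04 Å too long. The forecast of 1.75 Å for C9-N8 turned out 0.19 Å too long.

What do the bond orders say? GFN2-xTB yielded the Wiberg bond orders. The saddle point carries a bond order of 0.46 for O5-C9 at the transition state and a bond order of 0.12 for O5-H5. Beside these stand a bond order of 0.70 for H5-O2 and a bond order of 0.76 for C9-N8.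

How high is the climb? A neural network potential named OrbMol v2 yielded the structures and energies. The potential aims to copy ωB97M-V with def2-TZVPD. The electronic energies were corrected by a small network trained on related steps at the potential's target DFT level. Energies are gas-phase electronic energy, counted from the path's first minimum; at the reactant end the molecules form one complex. The calculation arrives at a 14.1 kcal/mol barrier. The blind forecast of 14.0 kcal/mol for the barrier came out 0.1 kcal/mol too low. A single arrangement and conformer of the partners was followed, and a lower one may exist.

And the balance of the step? The calculation places it at an energy of reaction of -6.0 kcal/mol, from start to end of the path, with the products together as one complex. Zero-point energy is missing from the electronic energies, and a hydrogen moves in this step. At the end of this path the pyridine has left the carbon; a shallow tetrahedral adduct on the way is not ruled out at the reference level.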